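Which bonds have to be made and which broken in `C[c:1]1[n:6][n:4][cH:10][n:3][n:7]1.FC(F)(F)[C:11]#[CH:5]>>C[C@:1]12[N:6]=[N:4][C@H:10]([N:3]=[N:7]1)[CH:5]=[C:11]2C(F)(F)F`?

The step drawn here, read from left to right, is a Diels-Alder reaction of an azine with an alkyne.

Two bonds form and none breaks: C1-C11 links the ring carbon bearing the methyl group to the alkyne carbon bearing the trifluoromethyl group, and C10-C5 links the ring carbon bearing hydrogen to the alkyne carbon bearing hydrogen. On the left stands `C[c:1]1[n:6][n:4][cH:10][n:3][n:7]1`, a tetrazine carrying one methyl group: a six-membered ring of four nitrogen atoms and two carbon atoms. Its ring runs C1, N6, N4, C10, N3, N7. Beside it stands `[CH:5]#[C:11]C(F)(F)F`, an alkyne with the triple bond C11-C5. On the right stands `C[C@:1]12[N:7]=[N:3][C@H:10]([CH:5]=[C:11]1C(F)(F)F)[N:4]=[N:6]2`, a bicyclic molecule. C1 and C10 are its bridgeheads, and three bridges of two atoms each span them: N6-N4, N7-N3 and C11-C5. In this product N6-N4, N7-N3 and C11-C5 are double bonds, while C1-N6, C1-N7, N4-C10 and N3-C10 are single bonds.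

The geometries come from B3LYP-D3(BJ)/def2-SVP and stay the same at both levels; reaction energies are differences between the separate, relaxed molecules of the two sides; the comparison is of electronic energies in the gas phase.

The reaction energy of this step is -47.0 kcal/mol at B3LYP-D3(BJ)/def2-SVP, -40.6 kcal/mol at B3LYP-D3(BJ)/def2-TZVP, a shift of +6.4 kcal/mol.

Within the class, over 182 counted steps, the median shift is +5.2 kcal/mol and eight of ten fall between +4.1 kcal/mol and +6.1 kcal/mol; this step, one of those counted, lies over that span.

For a further step of this class, add 5.2 kcal/mol to its reaction energy at B3LYP-D3(BJ)/def2-SVP to estimate the one at B3LYP-D3(BJ)/def2-TZVP, usually to within 1.1 kcal/mol (how far that span reaches from its median); that margin is on the change of level alone.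

Worked on this step, -47.0 kcal/mol plus 5.2 kcal/mol makes -41.8 kcal/mol; at B3LYP-D3(BJ)/def2-TZVP the calculation gives -40.6 kcal/mol; the difference, 1.2 kcal/mol, is outside the margin; taken over unchanged, the value at B3LYP-D3(BJ)/def2-SVP would lie 6.4 kcal/mol from the one at B3LYP-D3(BJ)/def2-TZVP.

How often such an estimate holds was counted on some computed cases of the class; for further cases it may hold less often.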